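`C[c:5]1[n:8][cH:9][cH:1][n:11][n:7]1.CS[C:4](C)=[CH2:3]>>CS[C@@:4]1(C)[C@@H:1]2[CH:9]=[N:8][C@@:5](C)([N:7]=[N:11]2)[CH2:3]1`

`C[c:5]1[n:8][cH:9][cH:1][n:11][n:7]1.C[C:4](C)=[CH2:3]>>C[C@:5]12[N:8]=[CH:9][C@H:1]([N:11]=[N:7]1)[C:4](C)(C)[CH2:3]2`

Taken from left to right as drawn, each of the two reactions is a Diels-Alder reaction of an azine with an alkene or allene.

Same in both: the left-hand side starts from one triazine, a six-membered ring running C5, N8, C9, C1, N11, N7, with a methyl group on C5. Its partner is an alkene with a C3-C4 double bond, where C3 is a methylene end and C4 carries two substituents. In the methylthio member those are one methyl group and one methylthio group; in the methyl member they are two methyl groups. The right-hand side of each member is one bicyclic molecule: bridgeheads C5 and C1, joined by three two-atom bridges, N7-N11, N8-C9 and C3-C4. Two bonds form, alike in both members: C5-C3 and C1-C4. No atom leaves. C3-C4 drops to a single bond. N7-N11 rises to a double bond, and N8-C9 rises to a double bond. C5-N7, C5-N8, N11-C1 and C9-C1 drop to single bonds. The one changed group is the methylthio group of the methylthio member, a methyl group in the methyl member. It sits directly on C4, an atom whose bonds change: on the left-hand side on an alkene carbon, on the right-hand side on a ring carbon bonded to C1 and C3.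

Reactants and products keep their gas-phase structures, and the solvent model is applied to these in a single-point calculation; one definition serves both members: right-hand side less left-hand side, taken between the separate, relaxed molecules of the two sides; neither the kind of energy nor the level changes: each number is an electronic reaction energy at B3LYP-D3(BJ)/def2-SVP; lower means further towards the negative; at 1.0 kcal/mol or less apart, two reaction energies are too close to call.

The reaction energies in the gas phase are -10.1 kcal/mol (the methylthio member) and -12.5 kcal/mol (the methyl member); the difference comes to 2.4 kcal/mol, and the lower value belongs to the methyl member.

In a conductor-like polarizable continuum model of toluene, -9.1 kcal/mol is computed as the reaction energy of the methylthio member, -11.9 kcal/mol as that of the methyl member: a difference of 2.8 kcal/mol, and the methyl member lies lower.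

On paper, the methyl member's reaction forwards and the methylthio member's backwards add up to an exchange, whose energy is the methyl member's reaction energy less the methylthio member's.

Between the gas phase and the conductor-like model of toluene the shifts in reaction energy are +1.0 kcal/mol for the methylthio member, +0.6 kcal/mol for the methyl member; the difference between the two changes by 0.4 kcal/mol, from -2.4 kcal/mol to -2.8 kcal/mol.

From 277 reactions of this class 319 pairs were formed and counted: 0.4 kcal/mol is the median size of a difference's change, 0.9 kcal/mol that of a reaction energy's shift; in eight pairs out of ten the change is 0.7 kcal/mol or less; of 233 pairs with a lower member in the gas phase, that member is still the lower in the conductor-like model of toluene in 217, the other one in none, and the call is too close in 16; this pair is one of the pairs counted for the class.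

Looking ahead to the next pair of this class, the difference in the gas phase is kept as the estimate in the conductor-like model of toluene, with 0.7 kcal/mol either way covering eight cases out of ten; in 217 of the 233 ranked pairs the lower member stays the same; single reaction energies are shifted at least twice as much, 0.9 kcal/mol against 0.4 kcal/mol in the median; what is measured is the change of medium, not the error of the continuum model.

Carried over unchanged, this pair's difference would be off by 0.4 kcal/mol, within the 0.7 kcal/mol allowed; the methyl member stays the lower member, in the gas phase and in the conductor-like model of toluene.

How often such an estimate holds was counted on some computed cases of the class; for further cases it may hold less often.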